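Student: In `C1C[C:2](=[O+:7][BH3-:3])C1>>C1C[CH:2]([O:7][BH2:3])C1`, which bonds have to be made and which have to be broken?

Tutor: H3-C2 has to be made and B3-H3 has to be broken. As drawn, from left to right, this step is a hydride shift from boron to carbon in the Lewis adduct of a borane and a carbonyl compound. The reactant is cyclobutanone with a borane bound at its carbonyl oxygen. C2 is a carbon of the four-membered ring, joined to two ring methylene groups and doubly bonded to O7. O7 carries a formal positive charge and a single bond to B3. B3 carries a formal negative charge and three hydrogens, H3 among them. In the product, C2 bears the former H3, O7 and those two methylene groups, and C2-O7 drops to a single bond. O7 links the ring carbon to B3, which bears two hydrogens. The product carries no formal charges.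

Every structure stays as optimised in the gas phase; a solvent model changes the energy alone; the zero of every barrier is the reactant at its lowest located minimum; one level serves throughout, B3LYP-D3(BJ)/def2-SVP, and the energies are electronic. For this step a barrier of 16.0 kcal/mol in the gas phase stands beside one of 17.9 kcal/mol in a conductor-like polarizable continuum model of toluene; that makes a shift of +1.9 kcal/mol. Among the steps counted for the class, 257 in all, this change of medium moves the barrier by +1.5 kcal/mol in the median; +1.1 kcal/mol to +1.9 kcal/mol covers eight of ten steps; this step, itself counted, lies at the upper edge of that span. For a further step that belongs to this class, to get the barrier in the conductor-like model of toluene, add 1.5 kcal/mol to the one in the gas phase; the margin on that is 0.4 kcal/mol, the span's greatest distance from the median; the margin takes up the spread of the shift: how near a continuum model comes to a real solvent is another matter. This step's barrier by the rule is 16.0 kcal/mol plus 1.5 kcal/mol, which is 17.5 kcal/mol; computed in the conductor-like model of toluene, the barrier is 17.9 kcal/mol, so that 0.4 kcal/mol lies between the two, inside the margin; with nothing added the gap would be 1.9 kcal/mol.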